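`COC(=O)C[N+:8](=[CH2:3])[O-:1].C/[CH:5]=[CH:4]/C`

What does a methylsulfonyl group in place of a methyl group on C5 do to the barrier and to the transition state of this cycloaddition?

The nitrone `COC(=O)C[N+:8](=[CH2:3])[O-:1]` has a methylene end, C3, and an oxygen end, O1, both on N8, and N8 also bears a methylene group linked to the ester group. The methyl member adds it to `C/C=C/C`, as drawn in `COC(=O)C[N+:8](=[CH2:3])[O-:1].C/[CH:5]=[CH:4]/C>>COC(=O)C[N:8]1[CH2:3][C@H:5](C)[C@@H:4](C)[O:1]1`. The methylsulfonyl member adds it to `CS(=O)(=O)/[CH:5]=[CH:4]/C`. In both members C3-C5 and O1-C4 form, and N8, C3, C5, C4 and O1 close a ring of five atoms. The group that varies sits on C5, an atom that gains a bond, and C4 carries a methyl group in both members.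

The forecaster reasoned that the sulfonyl group would sharply lower the alkene's empty orbital and polarize the double bond, with C4 as the more positive end. It reasoned that O1 bonding to C4 and C3 bonding to C5 would suit this polarization. The dimethyl alkene was thought to offer no such help, and its transition state should sit higher. From the structures the forecaster expected the methylsulfonyl alkene to have the lower barrier. It guessed the size of the gap from what swapping an alkyl group for a strong acceptor would usually do.

Here the level is ωB97M-V/def2-TZVP//B3LYP-D3(BJ)/def2-SVP in the gas phase, energies are told in electronic energy and a barrier is measured from the separated molecules, save where something else is named. On the direction of the effect, the blind forecast that the methylsulfonyl member would have the lower barrier holds: the barrier in electronic energy above the separated molecules at ωB97M-V/def2-TZVP//B3LYP-D3(BJ)/def2-SVP in the gas phase for the methyl member, 14.8 kcal/mol, is higher than that for the methylsulfonyl member, 6.2 kcal/mol. The blind forecast of 4.0 kcal/mol for the gap by which the methylsulfonyl member would lie below the other, both barriers taken in electronic energy above the separated molecules at ωB97M-V/def2-TZVP//B3LYP-D3(BJ)/def2-SVP in the gas phase, came out 4.6 kcal/mol too small. Read from one member to the other, the barrier in electronic energy above the separated molecules at ωB97M-V/def2-TZVP//B3LYP-D3(BJ)/def2-SVP in the gas phase of the methylsulfonyl member lies 8.6 kcal/mol below that of the methyl member.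

Now the transition state of each member, where the reacting atoms form a ring of five atoms. For the methylsulfonyl member the calculation has the exo one. Bond orders are Wiberg bond orders in the IAO basis, at B3LYP-D3(BJ)/def2-SVP.

C3-C5 forms at the changed atom itself. The two members are about the same in the share of its change in bond order that C3-C5 has made and the synchronicity, all at the transition state. The other forming bond, O1-C4, ends on C4, next to the changed atom. The share of its change in bond order that O1-C4 has made at the transition state of the methyl member, 33%, is smaller than that at the transition state of the methylsulfonyl member, 45%. Next comes the pair of bonds: the mean share of their change in bond order that the two forming bonds have made at the transition state of the methyl member, 36%, is smaller than that at the transition state of the methylsulfonyl member, 42%.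

The path ends at the products `COC(=O)CN1C[C@H](C)[C@@H](C)O1` and `COC(=O)CN1C[C@@H](S(C)(=O)=O)[C@H](C)O1`, and the reaction energy in electronic energy between the separate, relaxed molecules of the two sides at ωB97M-V/def2-TZVP//B3LYP-D3(BJ)/def2-SVP in the gas phase for the methylsulfonyl member, -42.2 kcal/mol, is lower than that for the methyl member, -38.6 kcal/mol.

Does the share of its change that O1-C4 has made go along with the barrier in this pair?

In this pair the lower barrier in electronic energy above the separated molecules at ωB97M-V/def2-TZVP//B3LYP-D3(BJ)/def2-SVP in the gas phase goes with the larger share of its change in bond order that O1-C4 has made at the transition state.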